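Which bonds change in `C1OC12C[O:1][CH2:6]2>>C1O[C@@]12C[O+:1]=[C-:6]2.[H][H]`, and how far does its barrier depend on the calculation?

Let us begin with the bonds. One bond has to be made, H6a-H6b, and two have to be broken, C6-H6a and C6-H6b. The bond O1-C6 stays in place and rises to a double bond. The steps of its class are taken from two public data sets and computed anew: those in which the same pattern of bonds between the same elements forms, breaks and changes in order.

Now look at what carries those bonds. The reactant is a neutral spiro compound: two saturated rings share one quaternary carbon. One ring has three atoms, namely the shared carbon, a methylene carbon and an oxygen, which makes it an epoxide. The other ring has four atoms and is an oxetane. Walking round it from the shared carbon, you meet a methylene carbon, then O1, then C6, and then you are back at the shared carbon.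

C6 is also a methylene carbon. Its four partners are O1, the shared carbon, H6a and H6b. Both departing hydrogens therefore stand on one and the same carbon, and C6 is the only carbon that loses anything. O1 carries no hydrogen; its two partners in the reactant are C6 and the methylene carbon of the oxetane. None of the epoxide's bonds stands among those that change.

Two species are drawn on the right. One is dihydrogen, made of H6a and H6b. In the other, O1 and C6 share a double bond, O1 bears a formal positive charge, and C6 bears a formal negative charge and no hydrogen. At the saddle point C6, H6a and H6b form a ring of three atoms, and O1-C6 lies outside that ring.

Gas phase, electronic energies, barriers from the minimum at the reactant end of the path; the geometries come from B3LYP-D3(BJ)/def2-SVP. At M06-2X/def2-TZVP this step's barrier is 95.4 kcal/mol, at ωB97M-V/def2-TZVP 92.6 kcal/mol: a move by -2.8 kcal/mol. Over 75 steps of the class, computed alike, that change has a median of -2.8 kcal/mol; its middle eight tenths run from -3.0 kcal/mol to -2.5 kcal/mol: this step lies inside that span. The barrier at M06-2X/def2-TZVP with the class's median added came within 0.3 kcal/mol of the barrier at ωB97M-V/def2-TZVP in eight of ten or more of these steps: allow for as much on a next step of the class. For this step too the sum came within the allowance: 92.6 kcal/mol, 0.0 kcal/mol from its barrier at ωB97M-V/def2-TZVP; without the median added the miss is 2.8 kcal/mol; this step is one of the 75 steps counted.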